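`COC(=O)C[n:9]1[n:2][c:6](C)[o:1][c:3]1=O`

Start with what the drawings settle, and nothing more. Each reactant is a five-membered ring. The ring runs through O1, C3, N9, N2 and C6, with a methyl group on C6 and a carbonyl oxygen on C3. One member, `COC(=O)C[n:9]1[n:2][c:6](C)[o:1][c:3]1=O`, bears a (methoxycarbonyl)methyl group on N9, its ester group held one saturated carbon away from that nitrogen. The other member, `Cc1nn(-c2ccc(Cl)cc2)c(=O)o1`, has a 4-chlorophenyl ring attached directly to the same atom.

What happens to these rings? The step as drawn is `COC(=O)C[n:9]1[n:2][c:6](C)[o:1][c:3]1=O>>COC(=O)C[N-:9][N+:2]#[C:6]C.O=[C:3]=[O:1]`. C6-O1 breaks and N9-C3 breaks, carbon dioxide leaves, and the fragment left behind is drawn with a negative charge on N9 and a positive charge on N2. The varied group sits on an atom that loses a bond.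

What might one expect from the drawings alone? The forecaster reasoned that anything stabilizing the negative charge on N9 should lower the barrier. The forecaster expected the 4-chlorophenyl ring to spread that charge by conjugation. The ester group would withdraw only inductively and offer no such delocalization. The forecaster concluded that the 4-chlorophenyl member would have the lower barrier, and it guessed a definite size for the gap.

What follows is electronic energy at ωB97M-V/def2-TZVP on geometries from B3LYP-D3(BJ)/def2-SVP in the gas phase wherever nothing else is named, with each barrier counted from the reactant at its lowest located minimum. As to the two barriers, the blind forecast that the 4-chlorophenyl member would have the lower barrier does not hold: the barrier in electronic energy above the reactant at its lowest located minimum at ωB97M-V/def2-TZVP//B3LYP-D3(BJ)/def2-SVP in the gas phase for the (methoxycarbonyl)methyl member, 57.8 kcal/mol, is lower than that for the 4-chlorophenyl member, 59.8 kcal/mol. The blind forecast of 4.0 kcal/mol for the gap by which the 4-chlorophenyl member would lie below the other, both barriers taken in electronic energy above the reactant at its lowest located minimum at ωB97M-V/def2-TZVP//B3LYP-D3(BJ)/def2-SVP in the gas phase, came out 6.0 kcal/mol too large.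

How far apart do the members stand? The barrier in electronic energy above the reactant at its lowest located minimum at ωB97M-V/def2-TZVP//B3LYP-D3(BJ)/def2-SVP in the gas phase of the (methoxycarbonyl)methyl member lies 2.0 kcal/mol below that of the 4-chlorophenyl member.

A barrier alone says nothing about the bonds, and those have to be examined one at a time. By bond order is meant the Wiberg bond order in the IAO basis, by charge the IAO charge, at B3LYP-D3(BJ)/def2-SVP. The varied group sits on N9. The bond to ask about is N9-C3. How does it stand beside C6-O1 in each member? At the transition state of the (methoxycarbonyl)methyl member, N9-C3 is less advanced than C6-O1. C6-O1 is further along than N9-C3 at the transition state of the 4-chlorophenyl member.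

Where on the path do these saddle points sit? The transition state is late in both members.

Do the overall progress and the charges on the ring atoms separate the members? The two members are about the same in the mean share of their change in bond order that the two breaking bonds have made, the charge on C6, the charge on N9 and the charge on C3, all at the transition state.

What remains to compare? First, how evenly the two breaking bonds go. The synchronicity at the transition state of the 4-chlorophenyl member, 0.77, is larger than that at the transition state of the (methoxycarbonyl)methyl member, 0.69. Next, the ring oxygen that departs with the carbon dioxide. The charge on O1 at the transition state of the (methoxycarbonyl)methyl member, -0.52 e, is more negative than that at the transition state of the 4-chlorophenyl member, -0.49 e.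

Where does each step end? The reaction energy in electronic energy between the separate, relaxed molecules of the two sides at ωB97M-V/def2-TZVP//B3LYP-D3(BJ)/def2-SVP in the gas phase for the (methoxycarbonyl)methyl member, 52.2 kcal/mol, is higher than that for the 4-chlorophenyl member, 48.9 kcal/mol.

One check remains for a sceptic: the same two barriers from the method that supplied the geometries. The barrier in electronic energy above the reactant at its lowest located minimum at B3LYP-D3(BJ)/def2-SVP in the gas phase for the 4-chlorophenyl member, 54.1 kcal/mol, and that for the (methoxycarbonyl)methyl member, 53.3 kcal/mol, are about the same.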